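How does this one molecule come apart into two, and how high is the barrier of that step?

Let us take the drawing first, with the labels on the reacting atoms: `CC(C)[CH2:7][C:3](O)(O)[OH:4]>>O[C:3](O)=[O:4].CC(C)[CH3:7]`. The steps classed with this one are steps that start from one molecule, taken from two public data sets and computed anew; they share one pattern of bonds with it: a carbon-hydrogen bond forms, a carbon-carbon bond breaks, a hydrogen-oxygen bond breaks and a carbon-oxygen single bond becomes a double bond. In the steps of one class the same bonds change and the same ones share an atom; the members have at most 10 non-hydrogen atoms.

The reactant `CC(C)[CH2:7][C:3](O)(O)[OH:4]` has C3 at its centre, a carbon with four single bonds: three to oxygen atoms and one to C7. Each of those oxygens carries a hydrogen, giving C3 three hydroxyl groups, and the labelled one is O4 with its hydrogen H4. The two unlabelled hydroxyl groups sit on C3 beside O4. C7 is a methylene carbon with two hydrogens of its own, and its other neighbour is a carbon bearing two methyl groups and one hydrogen.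

Now the changes, one at a time. The O4-H4 bond breaks and the C3-C7 bond breaks. The C7-H4 bond forms. The C3-O4 bond rises to a double bond. At the saddle point C3, O4, H4 and C7 form a ring of four atoms.

The products are two molecules. In `[O:4]=[C:3](O)O`, carbonic acid, C3 bears a double bond to O4 and two hydroxyl groups, and no carbon. In `CC(C)[CH3:7]`, isobutane, C7 bears the former H4 and is a methyl group.

One level throughout, B3LYP-D3(BJ)/def2-SVP, geometries and harmonic frequencies included; 298.15 K, an ideal gas at 1 atm; in this class one molecule passes through the saddle point; each barrier is taken from the minimum at the reactant end of the path. To reach a free energy of activation the electronic barrier is corrected for zero-point energy, for thermal enthalpy and, through minus the temperature times its change, for entropy. A correction of -6.0 kcal/mol leads from this step's barrier of 72.5 kcal/mol in electronic energy to 66.5 kcal/mol in free energy. A lone molecule gives up neither its translation nor much of its rotation on the way up, so the entropy term stays small: -0.9 kcal/mol. Over 191 counted steps of the class: a median correction of -5.2 kcal/mol, -6.4 kcal/mol to -3.9 kcal/mol for four in five; this step's correction lies inside that range. A margin of 1.3 kcal/mol around the electronic barrier less 5.2 kcal/mol took in at least four in five of these steps: keep it for a further step. For this step the median correction gives 67.3 kcal/mol, the computed barrier 66.5 kcal/mol: a gap of 0.8 kcal/mol, inside the margin.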